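On seeing the structures, the forecaster thought of a ring closure in which the five-membered ring offers its two carbon termini and the alkene its two carbons. The reaction is `Cl[c:4]1o[cH:8][cH:3][cH:5]1.C[C:7](C=O)=[CH2:6]>>C[C@:7]1(C=O)[C@:4]2(Cl)O[C@@H:8]([CH:3]=[CH:5]2)[CH2:6]1`. As drawn, C4 carries the chlorine and C8 a hydrogen, both next to the ring oxygen; C7 carries a methyl group and the aldehyde group, and C6 is a methylene end. The new bonds C4-C7 and C8-C6 form, C5-C3 rises to a double bond, and C7-C6 drops to a single bond. Partner A is `Cl[c:4]1[cH:5][cH:3][cH:8]o1`, which bears C3, C4, C5 and C8, and partner B is `[CH2:6]=[C:7](C)C=O`, which bears C6 and C7.

The forecaster reasoned that the chlorine should push electron density of the ring toward the unsubstituted terminus, and that the aldehyde group should leave the methylene end as the electron-poor carbon of the alkene. It reasoned that these two carbons would be the matched pair, so their contact should be the tighter one at the saddle point. The other contact joins two substituted carbons, and the forecaster expected the weaker orbital match there to keep that distance long. For the height of the barrier, the forecaster argued that the ring would give up its cyclic stabilisation on closure, that the alkene should count as only moderately activated, and that the methyl group would add to the cost. The forecaster judged that the reaction would be close to thermoneutral and that the new bonds would still be long, so the saddle point was expected to be early.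

Geometry is the natural place to begin with the calculation. At the saddle point the reacting atoms form a ring of six atoms, in the endo arrangement with the aldehyde carbonyl s-cis to the C7-C6 double bond, and there is a single imaginary frequency of 403i cm-1. The optimised structure has a C4-C7 distance of 2.73 Å at the transition state. The forecast of 2.58 Å for C4-C7 is 0.15 Å shorter than the calculated value and counts as a hit. The second contact is found with a C8-C6 distance of 1.87 Å. On this distance, the forecast of 2.18 Å for C8-C6 is 0.31 Å longer than the calculated value. For reference, the closed bicycle shows a C4-C7 distance of 1.60 Å at the product end of the path and a C8-C6 distance of 1.56 Å.

How far has each bond come at that point? A convention is needed here: bond orders are Wiberg bond orders in the IAO basis and charges are IAO charges, at B3LYP-D3(BJ)/def2-SVP. By that measure C4-C7 has made 17% of its change in bond order at the transition state, and C8-C6 has made 59% of its change in bond order. On average the two forming bonds stand at 38% of their change in bond order. As to where the saddle point lies on the path, the blind forecast that the transition state would be early holds: the saddle point is early.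

The partners also exchange charge: partner A has given up 0.20 e of charge at the transition state. On the orbital side, the gap from the HOMO of partner A to the LUMO of partner B at B3LYP-D3(BJ)/def2-SVP, 4.5 eV, is smaller than the gap from the HOMO of partner B to the LUMO of partner A at B3LYP-D3(BJ)/def2-SVP, 7.0 eV.

The energies remain, and their convention comes with them: energies are given in electronic energy at ωB97M-V/def2-TZVP//B3LYP-D3(BJ)/def2-SVP in the gas phase, unless something else is named, and a barrier is counted from the separated molecules. The geometry level allows the climb to be split into parts: the 15.3 kcal/mol of electronic energy to distort partner A, the 16.8 kcal/mol of electronic energy to distort partner B and the electronic interaction energy of -19.0 kcal/mol between them add up to the barrier of 13.1 kcal/mol in electronic energy above the separated molecules at B3LYP-D3(BJ)/def2-SVP in the gas phase. The closure as a whole comes with a -13.4 kcal/mol reaction energy in electronic energy between the separate, relaxed molecules of the two sides at ωB97M-V/def2-TZVP//B3LYP-D3(BJ)/def2-SVP in the gas phase. At this level, in electronic energy, the reaction is further downhill than the forecaster's guess of close to thermoneutral. A continuum medium was also tried: going from the gas phase to the SMD (solvation model based on density) continuum model of acetonitrile at B3LYP-D3(BJ)/def2-SVP, in electronic energy, moves the barrier, counted from the separated molecules, by 0.6 kcal/mol, which counts as about the same. The reference treatment yields a barrier in electronic energy above the separated molecules at ωB97M-V/def2-TZVP//B3LYP-D3(BJ)/def2-SVP in the gas phase that comes to 20.0 kcal/mol. The blind forecast of 19.0 kcal/mol for the barrier in electronic energy above the separated molecules at ωB97M-V/def2-TZVP//B3LYP-D3(BJ)/def2-SVP in the gas phase lies 1.0 kcal/mol under the calculated value and counts as a hit.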